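Read the groups around the reacting atoms straight off this drawing: `C1CCC([C@H:5]2O[CH2:4][CH:1]=[CH:3]2)C1>>C1CCC([c:5]2o[cH:4][cH:1][cH:3]2)C1.[H][H]`. As drawn, from left to right, this step is a loss of dihydrogen from a five-membered ring (a 1,4-elimination across the ring). What is the reactant? It is a dihydrofuran with a cyclopentyl group on one ring carbon: a five-membered ring of one oxygen and four carbons, running from C5 through the oxygen to C4, then C1, then C3 and back to C5. The double bond of that ring lies between C1 and C3. Which groups sit on the two carbons that lose hydrogen? C5 carries H5, the cyclopentyl group, the ring oxygen and C3. C4 carries H4, a second hydrogen, the ring oxygen and C1. You see that the oxygen links these two carbons, and that each of them is bonded to one end of the double bond: C3 is the neighbour of C5, and C1 is the neighbour of C4. C5 is also a stereocentre as drawn. Which bonds change? Two bonds break, C5-H5 and C4-H4, and one forms, H5-H4, which gives the dihydrogen molecule `[H][H]`. Inside the ring, C5-C3 rises to a double bond, C1-C4 rises to a double bond, and C3-C1 drops to a single bond. What stands on the right of the arrow? You have `[cH:1]1[cH:4]o[c:5](C2CCCC2)[cH:3]1`, a furan ring, in which C5 bears the cyclopentyl group and no hydrogen, and C4 bears a single hydrogen. Gas phase, electronic energies, barriers from the reactant at its lowest located minimum; the geometries come from B3LYP-D3(BJ)/def2-SVP. Between B3LYP-D3(BJ)/def2-SVP and ωB97M-V/def2-TZVP this step's barrier moves by +2.6 kcal/mol: from 51.2 kcal/mol to 53.8 kcal/mol. Eight of ten of the 149 steps of its class computed alike show a move between +2.2 kcal/mol and +3.6 kcal/mol, with a median of +2.8 kcal/mol: this step lies inside that span. Add the class's median to a barrier at B3LYP-D3(BJ)/def2-SVP: in eight of ten or more of these steps the sum lay within 0.8 kcal/mol of the barrier at ωB97M-V/def2-TZVP; on a next step of the class allow for as much. Tried on this step: 54.0 kcal/mol expected, 53.8 kcal/mol found at ωB97M-V/def2-TZVP: off by 0.2 kcal/mol, inside the allowance.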